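First look at the two structures. The forecaster thought of a ketene closing onto the carbonyl of an aldehyde to give a four-membered lactone. I turn to the drawing. Partner A is `C[C:3](=[C:8]=O)[Si](C)(C)C`, which bears C3 and C8, and partner B is `[O:5]=[CH:2]C(F)F`, which bears C2 and O5. In the product, C3 is bonded to C2 and C8 is bonded to O5. So two bonds form, C3-C2 and C8-O5. C3-C8 drops to a single bond. C2-O5 drops to a single bond. C3 carries a trimethylsilyl group and a methyl group. C2 carries a difluoromethyl group and a hydrogen. C8 keeps its doubly bonded oxygen. The ring of the product has four atoms.

Now the reasoning from these structures. The forecaster reasoned that C8 would be strongly electrophilic. It reasoned that O5 would be the natural nucleophile to attack C8. The forecaster expected C8-O5 to be further along than C3-C2 at the transition state. The forecaster thought that the difluoromethyl group would make O5 a poorer nucleophile and C2 a better electrophile. It thought that the trimethylsilyl group would donate electron density into C3. The forecaster judged that these effects would partly oppose one another. A moderately asynchronous geometry was expected, with a short C8-O5 distance and a clearly longer C3-C2 distance. The forecaster judged that the free-energy barrier would come mostly from the loss of freedom as two molecules become one. It guessed a single figure for that barrier. The forecaster concluded that the transition state would be central, with C8-O5 advanced and C3-C2 still long.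

That is the forecast. I go to the calculation now, one question at a time.

Is there an intermediate between the partners and the product? The path has a single stage. The saddle point has a single imaginary frequency of 589i cm-1. What does that motion stretch? Of the stretching of the two forming bonds in the imaginary mode, C3-C2 makes up 47%, and of the stretching of the two forming bonds in the imaginary mode, C8-O5 makes up 53%.

I begin with the carbon-carbon bond. The path ends with C3-C2 at 1.55 Å at the product end of the path. Back at the saddle point, the optimised structure has C3-C2 at 1.83 Å at the transition state. The forecast of 2.30 Å for C3-C2 was 0.47 Å too long.

Now the carbon-oxygen bond. The same end of the path carries C8-O5 at 1.38 Å at the product end of the path. The saddle point has C8-O5 at 2.32 Å at the transition state. For this distance, the forecast of 1.80 Å for C8-O5 was 0.52 Å too short.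

How much bonding stands behind those distances? By bond order is meant the Wiberg bond order in the IAO basis, by charge the IAO charge, at B3LYP-D3(BJ)/def2-SVP. The two forming bonds have a bond order of 0.58 for C3-C2 at the transition state and a bond order of 0.14 for C8-O5. The two bonds drawn double in the partners stand at a bond order of 1.29 for C3-C8 and a bond order of 1.34 for C2-O5. How far has each forming bond come? C3-C2 has made 59% of its change in bond order. C8-O5 has made 13% of its change in bond order. The forecast that C8-O5 would be further along than C3-C2 does not hold: C3-C2 leads. On average the two forming bonds stand at 36% of their change in bond order. The blind forecast that the transition state would be central does not hold: the transition state is early.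

Which way does charge go? Partner A has given up 0.44 e of charge at the transition state, and partner B has taken up 0.44 e of charge at the transition state. Now the frontier orbitals. The gap from the HOMO of partner A to the LUMO of partner B at B3LYP-D3(BJ)/def2-SVP, 4.2 eV, is smaller than the gap from the HOMO of partner B to the LUMO of partner A at B3LYP-D3(BJ)/def2-SVP, 7.2 eV.

I turn to energy. Barriers are counted from the separated molecules; unless something else is named they are given in free energy (low modes after Grimme, 1 atm), in the gas phase, at ωB97M-V/def2-TZVP//B3LYP-D3(BJ)/def2-SVP. What does it cost to bring the partners into this geometry, and what comes back? The 17.9 kcal/mol of electronic energy to distort partner A, the 19.6 kcal/mol of electronic energy to distort partner B and the electronic interaction energy of -16.3 kcal/mol between them add up to the barrier of 21.2 kcal/mol in electronic energy above the separated molecules at B3LYP-D3(BJ)/def2-SVP in the gas phase. Where does the step end? It comes with a reaction energy in free energy (low modes after Grimme, 1 atm) between the separate, relaxed molecules of the two sides at ωB97M-V/def2-TZVP//B3LYP-D3(BJ)/def2-SVP in the gas phase that comes to -12.4 kcal/mol. What does a surrounding medium do? Going from the gas phase to a conductor-like polarizable continuum model of toluene at B3LYP-D3(BJ)/def2-SVP, in electronic energy, lowers the barrier, counted from the separated molecules, by 1.9 kcal/mol. Going from the gas phase to a conductor-like polarizable continuum model of acetonitrile at B3LYP-D3(BJ)/def2-SVP, in electronic energy, lowers the barrier, counted from the separated molecules, by 3.8 kcal/mol.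

One question remains: how high is the barrier? The barrier in free energy (low modes after Grimme, 1 atm) above the separated molecules in the gas phase, always with the saddle point and the minima on both sides as optimised at B3LYP-D3(BJ)/def2-SVP, comes to 37.1 kcal/mol at B3LYP-D3(BJ)/def2-SVP, 42.2 kcal/mol at B3LYP-D3(BJ)/def2-TZVP, 36.7 kcal/mol at M06-2X/6-31G(d), 42.1 kcal/mol at ωB97X-D/def2-TZVP and 39.6 kcal/mol at ωB97M-V/def2-TZVP. At the first of these levels, the forecast that this barrier would come mostly from the loss of freedom does not hold: electronic energy makes up the larger part. The blind forecast of 30.0 kcal/mol for the barrier in free energy (low modes after Grimme, 1 atm) above the separated molecules at ωB97M-V/def2-TZVP//B3LYP-D3(BJ)/def2-SVP in the gas phase was 9.6 kcal/mol too low.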